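Student: How close can somebody come to this transition state and its barrier from the drawn structures alone?

The forecaster's first thought on seeing `CC1CN1O` and `C=O` was that the opening of the small ring should supply the drive for the reaction. It reasoned that energy would be released when the carbon-nitrogen bond of that ring is given up. It also expected a push from the new carbon-carbon bond. The forecaster thought that the aldehyde partner would offer no obstacle at its carbon, and that the methyl group on the other ring carbon would have only a mild influence. Against this, the forecaster argued that several bonds would have to reorganise at once. It expected a real cost from cutting the carbon-nitrogen bond while the carbon has only a partial new partner. From these two sides it guessed a barrier that the ring opening should bring below that of an analogue without the small ring.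

On the geometry, the forecaster reasoned that the hydroxyl oxygen would give up its proton readily and that the carbonyl oxygen would take it readily. So it expected the new bond from oxygen to hydrogen to be fairly short at the saddle point. The ring bond from carbon to nitrogen should, in the forecaster's view, be clearly stretched there without being severed. The forecaster pictured making and breaking as about equally advanced, and so it guessed a central transition state.

Before the numbers, here is what anyone can read off the drawing, `CC1[N:6]([OH:7])[CH2:5]1.[O:4]=[CH2:2]>>CC([N:6]=[O:7])[CH2:5][CH2:2][OH:4]`. Two bonds form, C2-C5 and O4-H7. Two bonds break, C5-N6 and O7-H7. In the product, `CC(CCO)N=O`, the three-membered ring is gone, nitrogen carries a double bond to oxygen, and the former carbonyl oxygen is a hydroxyl group. At the transition state the reacting atoms form a ring of six atoms.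

The energies are electronic energies at B3LYP-D3/TZVP in the gas phase, each side as the set optimised it, each molecule on its own: the energies and the saddle point come from the RGD1 data set, which assigned the saddle point to this reaction with a trained classifier and reports no path followed from it at a DFT level. Ours are the bond orders (Wiberg, IAO basis) and the IAO charges, at B3LYP-D3(BJ)/def2-SVP on the set's geometries.

Take the hydrogen between the two oxygens as the opening item. The optimised saddle point has O4-H7 at 1.19 Å at the transition state and O7-H7 at 1.21 Å. For the new bond to hydrogen, the forecast of 1.30 Å for O4-H7 is 0.11 Å longer than the calculated value and counts as a hit.

Next comes the ring bond. The same structure shows C5-N6 at 1.95 Å, with C2-C5 at 2.21 Å on the other side of C5. On the ring bond, the forecast of 2.05 Å for C5-N6 is 0.10 Å longer than the calculated value and counts as a hit.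

Lengths say one thing and bond orders another, so look at both. In the computed bond orders, the bond order of C2-C5 at the transition state, 0.40, and that of O4-H7, 0.45, are about the same. Among the breaking pair, the bond order of C5-N6 at the transition state, 0.46, and that of O7-H7, 0.42, are about the same. The two bonds that only change their order come out with an N6-O7 bond order of 1.35 at the transition state and a C2-O4 bond order of 1.42.

Each bond order can be set against its values in the reactants and in the product. Counted like that, C2-C5 has made 41% of its change in bond order at the transition state, and O4-H7 has made 54% of its change in bond order. For the breaking bonds, C5-N6 has made 53% of its change in bond order, and O7-H7 has made 54% of its change in bond order. Across all four, the four forming and breaking bonds have made 50% of their change in bond order on average. The blind forecast that the transition state would be central holds: this is a central transition state.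

Now the energies, which you asked about. The two sides of the reaction differ by a reaction energy of -25.4 kcal/mol. For the back reaction there is a reverse barrier above the product that comes to 55.1 kcal/mol. In the forward direction the calculation gives a barrier of 29.7 kcal/mol above the separate reactants. As to that height, the blind forecast of 28.0 kcal/mol for the barrier lies 1.7 kcal/mol under the calculated value and counts as a hit.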